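Question: for the step `Cl[C:3]1=[CH:6]C[CH:4]=[CH:8]1.C/[N:5]=[CH:1]/c1ccncc1>>C[N:5]1[C@H:6]2C[C@H:4]([CH:8]=[C:3]2Cl)[C@H:1]1c1ccncc1`, what does "the barrier" mean when one and the same saddle point can be quoted as several numbers?

Two new bonds have to be made: C4-C1 forms and C6-N5 forms. As drawn, no bond breaks outright. C1-N5 drops to a single bond, C4-C8 drops to a single bond, C3-C6 drops to a single bond, and C8-C3 rises to a double bond. Chlorine stays on C3, N5 keeps its methyl group and C1 keeps its pyridine ring. As drawn, from left to right, this step is a hetero-Diels-Alder reaction of a diene with a heterodienophile. The reacting atoms form a ring of six atoms at the transition state, and that transition state is exo.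

How high is the saddle point, and how much of that number depends on the kind of energy and on the level of theory? Throughout, unless the sentence names something else, read every energy as electronic energy at ωB97M-V/def2-TZVP on geometries from B3LYP-D3(BJ)/def2-SVP in the gas phase and every barrier as measured from the separated molecules. The calculation finds a barrier of 22.0 kcal/mol in electronic energy above the separated molecules at ωB97M-V/def2-TZVP//B3LYP-D3(BJ)/def2-SVP in the gas phase.

The saddle point now stays the same structure, and only the way of counting its energy varies. With zero-point energy, the step has a barrier of 24.0 kcal/mol in electronic energy with zero-point energy above the separated molecules at ωB97M-V/def2-TZVP//B3LYP-D3(BJ)/def2-SVP in the gas phase. In enthalpy, the computed step has a barrier of 23.2 kcal/mol in enthalpy above the separated molecules at ωB97M-V/def2-TZVP//B3LYP-D3(BJ)/def2-SVP in the gas phase. Free energy then brings a barrier of 37.9 kcal/mol in free energy (harmonic, 1 atm) above the separated molecules at ωB97M-V/def2-TZVP//B3LYP-D3(BJ)/def2-SVP in the gas phase.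

The treatment of low modes after Grimme gives each vibration an entropy between that of a harmonic oscillator and that of a free rotor, closer to the rotor the softer the vibration, while zero-point energy and enthalpy stay harmonic. With that treatment, the saddle point has a barrier of 38.6 kcal/mol in free energy (low modes after Grimme, 1 atm) above the separated molecules at ωB97M-V/def2-TZVP//B3LYP-D3(BJ)/def2-SVP in the gas phase. A change of standard state gives a barrier of 36.0 kcal/mol in free energy (harmonic, 1 M) above the separated molecules at ωB97M-V/def2-TZVP//B3LYP-D3(BJ)/def2-SVP in the gas phase. The same standard state with the Grimme treatment gives a barrier of 36.7 kcal/mol in free energy (low modes after Grimme, 1 M) above the separated molecules at ωB97M-V/def2-TZVP//B3LYP-D3(BJ)/def2-SVP in the gas phase.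

What does the level of theory do to the number? Level after level on the same structures (the saddle point and the minima on both sides, from B3LYP-D3(BJ)/def2-SVP), the barrier in electronic energy above the separated molecules in the gas phase reads 16.3 kcal/mol at B3LYP-D3(BJ)/def2-SVP, 28.6 kcal/mol at B3LYP/6-31G(d), 21.7 kcal/mol at M06-2X/def2-TZVP, 24.5 kcal/mol at ωB97X-D/def2-TZVP and 22.0 kcal/mol at ωB97M-V/def2-TZVP. Taking the geometry's own level as the reference, going from B3LYP-D3(BJ)/def2-SVP to B3LYP/6-31G(d)//B3LYP-D3(BJ)/def2-SVP, in electronic energy in the gas phase, raises the barrier, counted from the separated molecules, by 12.3 kcal/mol. On that same reference, going from B3LYP-D3(BJ)/def2-SVP to M06-2X/def2-TZVP//B3LYP-D3(BJ)/def2-SVP, in electronic energy in the gas phase, raises the barrier, counted from the separated molecules, by 5.4 kcal/mol. The third comparison is that going from B3LYP-D3(BJ)/def2-SVP to ωB97X-D/def2-TZVP//B3LYP-D3(BJ)/def2-SVP, in electronic energy in the gas phase, raises the barrier, counted from the separated molecules, by 8.2 kcal/mol.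

Where does the step lead? The step ends with a -12.8 kcal/mol reaction energy in electronic energy between the minima at the two ends of the path at ωB97M-V/def2-TZVP//B3LYP-D3(BJ)/def2-SVP in the gas phase. The geometry's own level shows a -9.0 kcal/mol reaction energy in electronic energy between the minima at the two ends of the path at B3LYP-D3(BJ)/def2-SVP in the gas phase.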